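`NC([N:9]=[O:2])[CH2:1]O`

Two bonds have to be made in this step, N9-H1 and C1-N9, and one bond, C1-H1, has to be given up. The reactant `NC([N:9]=[O:2])[CH2:1]O` carries a nitroso group, N9 doubly bonded to O2, on the carbon that also bears the amino group. The neighbouring carbon C1 holds the hydroxyl group and the hydrogen H1. In the product `N[C@@H]1[N@H+:9]([O-:2])[C@H:1]1O` that hydrogen stands on N9. N9 is now also joined to C1, so a three-membered ring of two carbons and one nitrogen has closed. As drawn, N9 carries a positive formal charge and O2 a negative one, and N9-O2 drops to a single bond.

At the saddle point three of the four named atoms form a ring, and one bond that changes lies outside it. The saddle point and the minima on both sides were optimised at one level only, B3LYP-D3(BJ)/def2-SVP. Every other level enters as a single point on those structures.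

How high is the barrier for moving H1 and closing the ring in the same step? How does the number differ when the dispersion term is left out, and when another level is applied to the same structures? For the energies a convention is needed: the level is B3LYP-D3(BJ)/def2-SVP in the gas phase and the energies are given in electronic energy, unless something else is named; a barrier is counted from the minimum at the reactant end of the path.

For the whole set of levels, keeping the structures of the saddle point and of the minima on both sides as B3LYP-D3(BJ)/def2-SVP gave them, the barrier in electronic energy above the minimum at the reactant end of the path in the gas phase is 37.0 kcal/mol at B3LYP-D3(BJ)/def2-SVP, 37.2 kcal/mol at B3LYP/def2-SVP and 46.8 kcal/mol at M06-2X/def2-TZVP. The dispersion term can be isolated within the first pair: at B3LYP-D3(BJ)/def2-SVP, in electronic energy, the D3(BJ) dispersion term moves the barrier, counted from the minimum at the reactant end of the path, by 0.2 kcal/mol, which counts as about the same. For the remaining level, set against B3LYP-D3(BJ)/def2-SVP, M06-2X/def2-TZVP//B3LYP-D3(BJ)/def2-SVP raises the barrier, counted from the minimum at the reactant end of the path, by 9.7 kcal/mol, both in electronic energy in the gas phase.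

What about the energy of the ring product relative to the open nitroso compound? The level of the geometries yields a reaction energy in electronic energy between the minima at the two ends of the path at B3LYP-D3(BJ)/def2-SVP in the gas phase that comes to 18.9 kcal/mol. With the dispersion term removed, the calculation has a reaction energy in electronic energy between the minima at the two ends of the path at B3LYP/def2-SVP//B3LYP-D3(BJ)/def2-SVP in the gas phase that comes to 19.0 kcal/mol. The single points at the remaining level give a reaction energy in electronic energy between the minima at the two ends of the path at M06-2X/def2-TZVP//B3LYP-D3(BJ)/def2-SVP in the gas phase that comes to 17.8 kcal/mol.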